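Take the groups at the reacting atoms of `[NH:4]=[CH2:1].C=[C:5]=[CH:8][CH2:6]O>>C=[C:5](/[CH:8]=[CH:6]\O)[CH2:1][NH2:4]` as your starting point. On the left you have two neutral molecules. One is methanimine: C1 carries two hydrogens and a double bond to N4, and N4 carries one hydrogen. The other is an allene with an alcohol at one end. C5 is its central carbon, with one double bond to an unlabelled methylene end and another to C8. C8 carries one hydrogen and is joined to C6. And what sits on C6? The hydroxyl group and two hydrogens, one of which is H6. Its class: steps of two public data sets, computed anew, in which bonds between the same elements form, break and change their order in the same pattern.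

Which bonds have to change? Compare the labels on the two sides and you can read them off. Two bonds form: C1-C5 joins the imine carbon to the central allene carbon, and N4-H6 puts a new hydrogen on nitrogen. One bond breaks: C6-H6, the bond that holds that hydrogen on the carbon bearing the hydroxyl group. Three bonds change their order as drawn. C5-C8 drops to a single bond, C6-C8 rises to a double bond, and C1-N4 drops to a single bond.

How are these atoms linked at the saddle point? The reacting atoms form a ring of six atoms, running C1, C5, C8, C6, H6, N4 and back to C1.

What is new in the product? It is an open chain with an enol at one end, where C6 bears the hydroxyl group and a double bond to C8. N4 now bears two hydrogens as an amine, and C5 bears the new carbon substituent C1 beside its methylene end.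

Geometries from B3LYP-D3(BJ)/def2-SVP; on them electronic energies in the gas phase, barriers from the separated molecules. Between B3LYP/def2-SVP and B3LYP-D3(BJ)/def2-SVP this step's barrier moves by -6.0 kcal/mol: from 25.2 kcal/mol to 19.2 kcal/mol. For that change the class's median is -6.9 kcal/mol over 52 steps computed alike; eight of ten lie between -8.7 kcal/mol and -5.7 kcal/mol; this step lies inside that span. The barrier at B3LYP/def2-SVP with the class's median added came within 1.8 kcal/mol of the barrier at B3LYP-D3(BJ)/def2-SVP in eight of ten or more of these steps: allow for as much on a next step of the class. On this step itself 25.2 kcal/mol with the median added gives 18.3 kcal/mol, 0.9 kcal/mol from the 19.2 kcal/mol at B3LYP-D3(BJ)/def2-SVP: within that allowance; with nothing added the two barriers lie 6.0 kcal/mol apart; this step is itself among the 52 steps counted.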